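I start where the forecaster started. It could see the drawn structures and the list of bonds that change. It also knew the level, the medium and the questions. It could see no energy, no length and no bond order from the calculation. So I look at the drawing too.

The step as drawn is `CC(C)/[CH:4]=[S+:9]/[O-:5].c1csc([C:3]#[CH:1])c1>>CC(C)[C@@H:4]1[S:9][O:5][CH:1]=[C:3]1c1cccs1`.

The step drawn here, read from left to right, is a 1,3-dipolar cycloaddition of a sulfine (a thiocarbonyl oxide) to an alkyne.

Partner A is `CC(C)/[CH:4]=[S+:9]/[O-:5]`, which bears C4, O5 and S9, and partner B is `[CH:1]#[C:3]c1cccs1`, which bears C1 and C3.

I read the left side atom by atom. C4 carries the isopropyl group and one hydrogen. C4 is double-bonded to S9, and S9 has the positive formal charge. O5 is bonded to S9 and has the negative formal charge. On the other molecule, C3 is the internal alkyne carbon and carries the thiophene ring. C1 is the terminal alkyne carbon and carries one hydrogen.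

Then I count what changes. Two bonds form, C4-C3 and O5-C1. C4-S9 drops to a single bond. C3-C1 drops to a double bond. The product ring has five atoms: C4, S9, O5, C1 and C3. That settles the atoms.

Now the forecast, barrier first. The forecaster reasoned that an alkyne should be a sluggish partner because its pi system is stiff. It expected the sulfine to be a moderately stabilized dipole. It thought the isopropyl group on C4 would add no electronic activation. It thought the thiophene ring would give the alkyne slight help through conjugation. The forecaster guessed a figure for the barrier from these points.

Next, the lengths. The forecaster expected the two new bonds to differ at the transition state. It reasoned that C4-C3 should be the shorter because C4 is the polarizable end of the dipole and the thiophene ring should stabilise C3. It expected O5-C1 to stay the longer because a hard oxygen would meet a terminal carbon. The forecaster pictured a central transition state because it thought both bonds would be clearly committed.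

I leave the drawing now and turn to the calculation. The path runs in one stage. The saddle point carries a single imaginary frequency of 469i cm-1.

I fix the energy convention next. What follows is electronic energy at ωB97M-V/def2-TZVP on geometries from B3LYP-D3(BJ)/def2-SVP in the gas phase wherever nothing else is named, with each barrier counted from the separated molecules. I begin with the two ends of the step. Between them the calculation has a -53.2 kcal/mol reaction energy in electronic energy between the separate, relaxed molecules of the two sides at ωB97M-V/def2-TZVP//B3LYP-D3(BJ)/def2-SVP in the gas phase.

Then the climb. Keeping the structures of the saddle point and of the minima on both sides as B3LYP-D3(BJ)/def2-SVP gave them, the barrier in electronic energy above the separated molecules in the gas phase is 9.8 kcal/mol at B3LYP-D3(BJ)/def2-SVP, 10.3 kcal/mol at B3LYP-D3(BJ)/6-31G(d), 16.0 kcal/mol at M06-2X/6-311+G(d,p), 17.7 kcal/mol at PBE0-D3(BJ)/def2-TZVP and 21.9 kcal/mol at ωB97M-V/def2-TZVP. The blind forecast of 19.0 kcal/mol for the barrier in electronic energy above the separated molecules at ωB97M-V/def2-TZVP//B3LYP-D3(BJ)/def2-SVP in the gas phase was 2.9 kcal/mol too low.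

I ask about the medium next. Going from the gas phase to the SMD (solvation model based on density) continuum model of toluene at B3LYP-D3(BJ)/def2-SVP, in electronic energy, raises the barrier, counted from the separated molecules, by 2.3 kcal/mol. Going from the gas phase to the SMD (solvation model based on density) continuum model of acetonitrile at B3LYP-D3(BJ)/def2-SVP, in electronic energy, raises the barrier, counted from the separated molecules, by 3.6 kcal/mol.

Now the frontier orbitals of the two molecules. Partner A has the HOMO of partner A at -6.7 eV at B3LYP-D3(BJ)/def2-SVP and the LUMO of partner A at -1.9 eV at B3LYP-D3(BJ)/def2-SVP. Partner B has the HOMO of partner B at -6.3 eV at B3LYP-D3(BJ)/def2-SVP and the LUMO of partner B at -1.3 eV at B3LYP-D3(BJ)/def2-SVP. The gap from the HOMO of partner A to the LUMO of partner B at B3LYP-D3(BJ)/def2-SVP, 5.4 eV, is larger than the gap from the HOMO of partner B to the LUMO of partner A at B3LYP-D3(BJ)/def2-SVP, 4.3 eV.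

On to the geometry of the saddle point, one bond at a time. The optimised structure has C4-C3 at 2.43 Å at the transition state. The forecast of 2.20 Å for C4-C3 was 0.23 Å too short. The path ends with C4-C3 at 1.52 Å at the product end of the path.

I take the oxygen side next. Here the optimised structure has O5-C1 at 1.91 Å at the transition state. The forecast of 2.30 Å for O5-C1 was 0.39 Å too long. The finished ring has O5-C1 at 1.35 Å at the product end of the path.

The imaginary mode comes next. Of the stretching of the two forming bonds in the imaginary mode, C4-C3 makes up 35%. Of the stretching of the two forming bonds in the imaginary mode, O5-C1 makes up 65%.

Now I want electron counts in the bonds. Charges are IAO charges and bond orders are Wiberg bond orders in the IAO basis, at B3LYP-D3(BJ)/def2-SVP. The three bonds of the old framework show a bond order of 1.38 for C4-S9 at the transition state, a bond order of 2.37 for C3-C1 and a bond order of 1.09 for S9-O5. For the new bonds, the bond order of O5-C1 at the transition state, 0.42, is larger than that of C4-C3, 0.26.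

What about charge flow between the molecules? Partner A has given up 0.03 e of charge at the transition state, and partner B has taken up 0.03 e of charge at the transition state.

How far along is the whole event? The calculation assigns a synchronicity of 0.80 at the transition state. C4-C3 has made 25% of its change in bond order at the transition state. O5-C1 has made 38% of its change in bond order. On average the two forming bonds stand at 32% of their change in bond order. The blind forecast that the transition state would be central does not hold: this is an early transition state.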